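`c1ccc(/[C:2](=[CH:7]\COC[CH:3]=[CH2:8])[CH:9]=[CH2:4])nc1`

Look at what sits on the reacting atoms. C2 carries a pyridine ring, and C9 and C4 form a vinyl group on C2. C7, double-bonded to C2, carries a methylene that leads through the ether oxygen and a second methylene to C3. C3 and C8 form the terminal alkene. Here is the step: `c1ccc(/[C:2](=[CH:7]\COC[CH:3]=[CH2:8])[CH:9]=[CH2:4])nc1>>c1ccc([C:2]2=[CH:9][CH2:4][CH2:8][C@H:3]3COC[C@@H:7]32)nc1`. The step drawn here, read from left to right, is an intramolecular Diels-Alder reaction.

Which bonds change? Two bonds form: C7-C3 and C4-C8. C2-C9 rises to a double bond. C7-C2 drops to a single bond, C9-C4 drops to a single bond and C3-C8 drops to a single bond. The product as drawn holds a six-membered ring fused to a five-membered ring with the ether oxygen. At the saddle point the ring fusion is trans.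

What would you expect from these structures? The forecaster reasoned that the plain alkene and the pyridine ring would offer little polar help. It reasoned that the cost would lie in shaping the diene, bending the short tether and stretching both alkenes. The forecaster expected the trans ring fusion to add to that cost. The forecaster reasoned that trading two pi bonds for two sigma bonds would release energy. It expected the trans-fused framework to trim that release.

So how high is the climb? To begin, unless the sentence names something else, read every energy as electronic energy at ωB97M-V/def2-TZVP on geometries from B3LYP-D3(BJ)/def2-SVP in the gas phase and every barrier as measured from the reactant at its lowest located minimum. The calculation gives a barrier of 24.5 kcal/mol in electronic energy above the reactant at its lowest located minimum at ωB97M-V/def2-TZVP//B3LYP-D3(BJ)/def2-SVP in the gas phase. For the climb itself, the blind forecast of 27.0 kcal/mol for the barrier in electronic energy above the reactant at its lowest located minimum at ωB97M-V/def2-TZVP//B3LYP-D3(BJ)/def2-SVP in the gas phase was 2.5 kcal/mol too high.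

Now change the kind of energy. Add zero-point energy and you reach a barrier of 25.0 kcal/mol in electronic energy with zero-point energy above the reactant at its lowest located minimum at ωB97M-V/def2-TZVP//B3LYP-D3(BJ)/def2-SVP in the gas phase. Enthalpy comes next, with a barrier of 23.9 kcal/mol in enthalpy above the reactant at its lowest located minimum at ωB97M-V/def2-TZVP//B3LYP-D3(BJ)/def2-SVP in the gas phase.

What is the free energy of activation? It is the difference between the saddle point and the starting minimum, the quantity that enters the rate of the step. The harmonic treatment gives a barrier of 27.1 kcal/mol in free energy (harmonic, 1 atm) above the reactant at its lowest located minimum at ωB97M-V/def2-TZVP//B3LYP-D3(BJ)/def2-SVP in the gas phase. Treat the low modes after Grimme and you get a barrier of 26.3 kcal/mol in free energy (low modes after Grimme, 1 atm) above the reactant at its lowest located minimum at ωB97M-V/def2-TZVP//B3LYP-D3(BJ)/def2-SVP in the gas phase. The other standard state brings a barrier of 27.1 kcal/mol in free energy (harmonic, 1 M) above the reactant at its lowest located minimum at ωB97M-V/def2-TZVP//B3LYP-D3(BJ)/def2-SVP in the gas phase, and with the Grimme treatment a barrier of 26.3 kcal/mol in free energy (low modes after Grimme, 1 M) above the reactant at its lowest located minimum at ωB97M-V/def2-TZVP//B3LYP-D3(BJ)/def2-SVP in the gas phase.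

From where do you count? Everything so far starts at the reactant's lowest minimum. The minimum at the reactant end of the path is a starting point of its own, and from it the calculation has a barrier of 23.9 kcal/mol in electronic energy above the minimum at the reactant end of the path at ωB97M-V/def2-TZVP//B3LYP-D3(BJ)/def2-SVP in the gas phase.

Where does the step lead? The calculation has a reaction energy that comes to -38.6 kcal/mol in electronic energy between the minima at the two ends of the path at B3LYP-D3(BJ)/def2-SVP in the gas phase. The path has a reaction energy that comes to -40.2 kcal/mol in electronic energy between the minima at the two ends of the path at ωB97M-V/def2-TZVP//B3LYP-D3(BJ)/def2-SVP in the gas phase. The step has a reaction energy that comes to -40.6 kcal/mol in electronic energy between the reactant and the product, each at its lowest located minimum at ωB97M-V/def2-TZVP//B3LYP-D3(BJ)/def2-SVP in the gas phase. The blind forecast of -33.0 kcal/mol for the reaction energy in electronic energy between the reactant and the product, each at its lowest located minimum at ωB97M-V/def2-TZVP//B3LYP-D3(BJ)/def2-SVP in the gas phase was 7.6 kcal/mol too high.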